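`O=c1o[cH:2][cH:1][c:7](-c2ccccc2)[cH:8]1.FC(F)(F)[C:6]#[CH:5]`

C8-C6 and C2-C5 are the two bonds you have to make in this reaction, and none has to be broken outright: `O=c1o[cH:2][cH:1][c:7](-c2ccccc2)[cH:8]1.FC(F)(F)[C:6]#[CH:5]>>O=C1O[C@@H:2]2[CH:1]=[C:7](c3ccccc3)[C@H:8]1[C:6](C(F)(F)F)=[CH:5]2`. The step drawn here, read from left to right, is a Diels-Alder reaction of a 2-pyrone with an alkyne.

What are you looking at on the left? The pyrone `O=c1cc(-c2ccccc2)cco1` is a six-membered ring of five carbons and one oxygen, and one of those carbons carries a carbonyl oxygen. Its partner, the alkyne `C#CC(F)(F)F`, has two carbons in its triple bond, with a trifluoromethyl group on one end and a hydrogen on the other.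

Now walk round the ring and put the labels on. Start at the ring oxygen and go away from the carbonyl carbon: you meet C2, which bears a hydrogen, then C1, also with a hydrogen, then C7, which carries the phenyl group, then C8 with a hydrogen, and then the carbonyl carbon, bonded to the ring oxygen. So C2 stands next to the ring oxygen, C8 stands next to the carbonyl carbon, and the phenyl group on C7 stands right beside C8.

And the alkyne? C6 carries the trifluoromethyl group, and C5 carries the hydrogen. Which end goes where? C6 bonds to C8 and C5 bonds to C2. So the alkyne carbon with the trifluoromethyl group joins the ring carbon next to the carbonyl carbon, and the alkyne carbon with the hydrogen joins the ring carbon next to the ring oxygen.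

What else has to change? Write the pyrone with localised bonds and you see double bonds at C1-C2 and C8-C7, with C7-C1 a single bond. In the product C7-C1 rises to a double bond, while C1-C2 drops to a single bond and C8-C7 drops to a single bond. C6-C5 is a triple bond in the alkyne and a double bond in the product.

Now read the product, `O=C1O[C@@H:2]2[CH:1]=[C:7](c3ccccc3)[C@H:8]1[C:6](C(F)(F)F)=[CH:5]2`. C2 and C8 are linked by three bridges of two atoms each: C1 and C7, with the phenyl group still on C7; C5 and C6, with the trifluoromethyl group still on C6; and the ring oxygen with the carbonyl carbon.

Counted from the complex of the two partners, the energies are electronic, at B3LYP-D3(BJ)/def2-SVP in the gas phase; how far a bond has come is measured by the share made of its change in Wiberg bond order from end to end of the path. This step's barrier is 23.7 kcal/mol and its reaction energy -36.7 kcal/mol. The saddle point has C8-C6 at 2.24 Å (bond order 0.31) and C2-C5 at 2.26 Å (bond order 0.31).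

At the saddle point the two forming bonds have come 31% of their way on the mean; its class, 157 steps computed alike, has a median of 33%, with eight of ten from 31% to 35%: this step lies at the lower edge of that span, within a point of its end. These steps split at their median reaction energy, -31.9 kcal/mol: the more downhill half has its saddle points at a median of 32%, the other half at 34%: in this class the bonds have come less far at the saddle points of the more downhill steps; this step is of the more downhill half. Beside two other classes computed alike, from the most downhill on, each with its median reaction energy and the median of how far the bonds have come at its saddle points: 222 steps of the kind a Curtius rearrangement: -47.6 kcal/mol, 34%; this step's own class, 157 steps: -31.9 kcal/mol, 33%; 138 steps of the kind a [1,5]-sigmatropic shift of an acyl group around a cyclopentadiene ring: -1.4 kcal/mol, 50%. Within 2 points of the median of this step's class: there lie eight of ten or more of its steps, and so much a next step of the class has to allow for; less far the more downhill that next step is. At the more reliable ωB97M-V/def2-TZVP the median reaction energy for the Curtius rearrangement would be about -56 kcal/mol in place of -47.6 kcal/mol.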